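Student: If a paper quotes a barrier for this ring closure, how far does that number depend on the level it was obtained at?

Tutor: Let us begin with the molecule itself, `Cl/[C:4](=[CH:1]/[CH:5]=[CH2:3])[CH:2]=[CH2:8]`. It is an open chain of six carbon atoms with three double bonds: C3-C5 at one end, C1-C4 in the middle, C2-C8 at the other end. The chlorine atom sits on C4, one of the two central carbons, next to C2. The two chain ends, C3 and C8, are plain methylene groups that carry nothing but hydrogen. The product is `Cl[C:4]1=[CH:2][CH2:8][CH2:3][CH:5]=[CH:1]1`, a six-membered ring in which chlorine is still on C4.

What has to happen between the two drawings? One bond, C3-C8, forms and joins the chain ends. C3-C5 drops to a single bond, C1-C4 drops to a single bond, and C2-C8 drops to a single bond. In return C5-C1 rises to a double bond and C4-C2 rises to a double bond. Nothing is split off and no bond breaks, so the whole step is a reshuffling of the chain's own bonds around one new link.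

How high is the saddle point above the open chain, and how does the answer look when the energy is taken again at other levels? Before any energy we need a convention: the level is B3LYP-D3(BJ)/def2-SVP in the gas phase and the energies are given in electronic energy, unless something else is named; a barrier is counted from the reactant at its lowest located minimum. The saddle point and the minima on both sides were optimised there, and every other level is a single point on those structures.

For the geometry's own level the ring closure comes with a 28.2 kcal/mol barrier in electronic energy above the reactant at its lowest located minimum at B3LYP-D3(BJ)/def2-SVP in the gas phase. The product side lies at a -16.8 kcal/mol reaction energy in electronic energy between the separate, relaxed molecules of the two sides at B3LYP-D3(BJ)/def2-SVP in the gas phase.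

Now take the levels by their names, starting with the closest relative. With the same basis set the calculation finds a 29.9 kcal/mol barrier in electronic energy above the reactant at its lowest located minimum at B3LYP/def2-SVP//B3LYP-D3(BJ)/def2-SVP in the gas phase. Against our starting level, in electronic energy in the gas phase, the change from B3LYP-D3(BJ)/def2-SVP to B3LYP/def2-SVP//B3LYP-D3(BJ)/def2-SVP raises the barrier, counted from the reactant at its lowest located minimum, by 1.7 kcal/mol.

Next the other basis set, which yields a 28.7 kcal/mol barrier in electronic energy above the reactant at its lowest located minimum at B3LYP-D3(BJ)/def2-TZVP//B3LYP-D3(BJ)/def2-SVP in the gas phase. Here, in electronic energy in the gas phase, the change from B3LYP-D3(BJ)/def2-SVP to B3LYP-D3(BJ)/def2-TZVP//B3LYP-D3(BJ)/def2-SVP moves the barrier, counted from the reactant at its lowest located minimum, by 0.5 kcal/mol, which counts as about the same.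

Then come the levels with other names. One of them returns a 28.9 kcal/mol barrier in electronic energy above the reactant at its lowest located minimum at M06-2X/6-31G(d)//B3LYP-D3(BJ)/def2-SVP in the gas phase. For this level, in electronic energy in the gas phase, the change from B3LYP-D3(BJ)/def2-SVP to M06-2X/6-31G(d)//B3LYP-D3(BJ)/def2-SVP moves the barrier, counted from the reactant at its lowest located minimum, by 0.7 kcal/mol, which counts as about the same. Turning to the next one, in electronic energy in the gas phase, the change from B3LYP-D3(BJ)/def2-SVP to PBE0-D3(BJ)/def2-SVP//B3LYP-D3(BJ)/def2-SVP lowers the barrier, counted from the reactant at its lowest located minimum, by 1.4 kcal/mol. And for the remaining level, in electronic energy in the gas phase, the change from B3LYP-D3(BJ)/def2-SVP to ωB97M-V/def2-TZVP//B3LYP-D3(BJ)/def2-SVP raises the barrier, counted from the reactant at its lowest located minimum, by 1.8 kcal/mol.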